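Notes to self, drawn structures first: `C(Cn1nnc(c1)CO[C@@H:8]1O[C@H](CO)[C@@H]2[C@H]1OC(O2)(C)C)CC.c12C(=O)[N:3]([O:4])C(=O)c1cccc2>>[C@H]12[C@@H](CO)O[C:8]([C@@H]2OC(C)(O1)C)OCc1cn(CCCC)nn1.c12C([N:3](C(=O)c2cccc1)[OH:4])=O`

In kind, the step is a hydrogen atom transfer to the phthalimide N-oxyl radical.

Left side, the substrate. Its core is a five-membered ring with one ring oxygen, fused to a second five-membered ring that holds two oxygens and a carbon bearing two methyl groups. A hydroxymethyl group hangs on the core ring. A triazole with a butyl group on nitrogen is tied to the core through a methylene and an oxygen. C8 carries H8, the ring oxygen, that linking oxygen and one ring carbon. The partner is the phthalimide oxyl: O4 sits on N3, and N3 stands between the two carbonyl groups. On the right, the former H8 sits on O4 and C8 has lost it. So H8-O4 forms and C8-H8 breaks. N3-O4 is drawn as a single bond on both sides.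

The forecaster was given the structures, the changing bonds, the method and what was asked, and no number. The forecaster reasoned that lone pairs on the two oxygens at C8 would weaken C8-H8. It thought the electrophilic oxyl radical should favour this site through polar effects. The forecaster judged the oxyl radical to be stabilised by delocalisation and not very reactive. It expected the new oxygen-hydrogen bond to be only moderately strong. It argued that the rigid fused rings would limit lone pair alignment at C8. It assumed that weak contacts between the partners would add a little to the barrier. The forecaster concluded from all this what the barrier should be. For the transition state it pictured a nearly symmetric arrangement around H8. The forecaster reasoned that H8 should sit slightly closer to O4, since bonds to oxygen should be intrinsically shorter.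

Now the calculation. The zero is the complex of the two partners, in gas-phase electronic energy. OrbMol v2 (a neural network potential) provided both energies and geometries. The potential stands in for ωB97M-V/def2-TZVPD. A small network taught on like steps at the potential's target DFT level adjusted the electronic energies and left the geometries unchanged.

For this step the calculation lands on a barrier that comes to 26.6 kcal/mol. The blind guess of 14.0 kcal/mol for the barrier lay 12.6 kcal/mol too low. Also worth writing down: a reaction energy that comes to 16.2 kcal/mol from the first minimum to the last, the products staying together as one complex. Only one starting conformer and arrangement of the partners was followed.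

On to the geometries, with the oxyl unit up front. Its bond shows an N3-O4 distance of 1.25 Å at the reactant end of the path, an N3-O4 distance of 1.33 Å in the transition structure and an N3-O4 distance of 1.36 Å at the product end of the path.

Now the breaking bond. The optimised structures have a C8-H8 separation of 1.10 Å at the start of the path and a C8-H8 distance of 1.33 Å at the transition state. The guess of 1.30 Å for C8-H8 lay 0.03 Å too short.

The forming bond comes out with H8-O4 measuring 0.98 Å at the end of the path and an H8-O4 distance of 1.22 Å at the saddle point. The forecast of 1.22 Å for H8-O4 was right to the printed digit. Zero-point energy is missing from the electronic energies, while a hydrogen moves in this step.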